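In `[CH2:5]=[O+:2][O-:1].CC(=O)/[CH:4]=[CH:6]/[N:3](C)C>>CC(=O)[C@@H:4]1[O:1][O:2][CH2:5][C@H:6]1[N:3](C)C` the bonds to be made are C5-C6 and O1-C4. As drawn, from left to right, this step is a 1,3-dipolar cycloaddition of a carbonyl oxide to an alkene. The carbonyl oxide is a chain of three atoms: C5, a methylene carbon, is doubly bonded to O2, and O2 is singly bonded to O1. O2 bears the formal positive charge and O1 the formal negative one. The alkene is an open chain in which C4 carries an acetyl group and one hydrogen, while C6 carries the dimethylamino nitrogen N3 and one hydrogen; these two groups stand trans across the C6-C4 double bond. No bond has to break outright. C5-O2 drops to a single bond, and C6-C4 drops to a single bond. The product is one uncharged molecule, a saturated five-membered ring of C4, O1, O2, C5 and C6. The connection drawn puts the acetyl group beside the ring oxygen O1 and the dimethylamino group beside the ring methylene C5. C4 and C6 are stereocentres in the product, each drawn with a defined configuration. Reaction energies are differences between the separate, relaxed molecules of the two sides; the energies are electronic, in the gas phase; both levels are run on one set of geometries, from B3LYP-D3(BJ)/def2-SVP. From B3LYP/def2-SVP to B3LYP-D3(BJ)/def2-SVP this step's reaction energy goes from -46.2 kcal/mol to -52.9 kcal/mol; the shift is -6.7 kcal/mol. For this class (241 counted steps), shifts run from -6.5 kcal/mol to -4.5 kcal/mol in eight cases of ten, with a median of -5.2 kcal/mol; this step, one of those counted, lies under that span. For a further step in this class, the reaction energy at B3LYP-D3(BJ)/def2-SVP is estimated as the one at B3LYP/def2-SVP less 5.2 kcal/mol, allowing 1.3 kcal/mol, that span's farthest reach from its median; what the margin covers is the shift's spread among the counted steps, not the error of either level. This step by the rule: -46.2 kcal/mol less 5.2 kcal/mol comes to -51.4 kcal/mol, where B3LYP-D3(BJ)/def2-SVP gives -52.9 kcal/mol; the difference, 1.5 kcal/mol, is outside the margin.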